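The question is how high the barrier of the step `Cc1ccc([N:3]=[N+:6]=[N-:4])cc1.COC(=O)C[C:9]#[CH:1]>>COC(=O)C[c:9]1[n:4][n:6][n:3](-c2ccc(C)cc2)[cH:1]1` stands, how long its two forming bonds are at the transition state, and what that transition state looks like. The forecaster could see the drawn structures and the two bonds that form, N3-C1 and N4-C9; the numbers of the calculation were hidden from it. The step drawn here, read from left to right, is a 1,3-dipolar cycloaddition of an azide to an alkyne. Partner A is `Cc1ccc([N:3]=[N+:6]=[N-:4])cc1`, which bears N3, N4 and N6, and partner B is `[CH:1]#[C:9]CC(=O)OC`, which bears C1 and C9. Read off the drawing, N3 carries the aryl ring with its methyl group, N6 is the middle nitrogen and N4 is the terminal one. C1 is the alkyne carbon that bears hydrogen, and C9 is the alkyne carbon that bears the methylene group next to the ester. N3-C1 joins the aryl-bearing nitrogen to the first of these carbons, and N4-C9 joins the terminal nitrogen to the second. The product ring as drawn has five atoms, three of them nitrogen.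

The forecaster reasoned that the aryl ring on N3 would delocalize the azide and would raise the barrier. It thought the methylene would insulate the ester from the alkyne and that the ester would exert only a weak inductive pull. The forecaster inferred that no strong electronic bias would lower the barrier above the complex of the two partners. It expected both forming bonds to be still long at the transition state. The forecaster expected N3-C1 to be the longer of the two because N3 carries the aryl ring. It expected N4-C9 to be the shorter because it mistook the terminal nitrogen for the more nucleophilic end of the azide, which is in fact the aryl-bearing nitrogen. The forecaster judged that the transition state would be central because both bonds should be partly formed and the alkyne should already be bending.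

The calculation locates the transition state with N3-C1 at 2.20 Å at the transition state. The forecast of 2.24 Å for N3-C1 came out 0.04 Å too long, which counts as a hit. For the other forming bond the optimised structure has N4-C9 at 2.18 Å. The forecast of 2.12 Å for N4-C9 came out 0.06 Å too short, which counts as a hit. Side by side, N3-C1 at the transition state, 2.20 Å, and N4-C9, 2.18 Å, are about the same. The finished ring has N3-C1 at 1.36 Å at the product end of the path and N4-C9 at 1.37 Å.

For the bonding itself, by bond order is meant the Wiberg bond order in the IAO basis, by charge the IAO charge, at B3LYP-D3(BJ)/def2-SVP. The computed structure carries an N3-C1 bond order of 0.27 at the transition state and an N4-C9 bond order of 0.29. The bond order of N3-C1 at the transition state, 0.27, and that of N4-C9, 0.29, are about the same. Of the bonds already present in the partners, the same structure has an N6-N4 bond order of 2.12 at the transition state and a C1-C9 bond order of 2.54. The two forming bonds have made 22% of their change in bond order on average. N4-C9 and N3-C1 are about equally far along at the transition state. On the position of the transition state along the path: the blind forecast that the transition state would be central does not hold: the transition state is early.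

The energies come next. Unless something else is named, an energy here is an electronic energy at ωB97M-V/def2-TZVP on geometries from B3LYP-D3(BJ)/def2-SVP in the gas phase and a barrier is counted from the complex of the two partners. The path has a single stage. Across that path the calculation arrives at a reaction energy that comes to -68.1 kcal/mol between the minima at the two ends of the path, in electronic energy at ωB97M-V/def2-TZVP//B3LYP-D3(BJ)/def2-SVP in the gas phase. On the cost of reshaping each partner, the electronic distortion energy of partner A at B3LYP-D3(BJ)/def2-SVP in the gas phase, 18.8 kcal/mol, is larger than that of partner B, 7.9 kcal/mol. Against this cost stands an electronic interaction energy of -12.3 kcal/mol between the two distorted partners at the transition state at B3LYP-D3(BJ)/def2-SVP in the gas phase. One measure of the climb is a barrier of 14.3 kcal/mol above the separated molecules, in electronic energy at B3LYP-D3(BJ)/def2-SVP in the gas phase. The measure that the question asks for is a barrier of 25.2 kcal/mol above the complex of the two partners, in electronic energy at ωB97M-V/def2-TZVP//B3LYP-D3(BJ)/def2-SVP in the gas phase. The blind forecast of 24.5 kcal/mol for the barrier in electronic energy above the complex of the two partners at ωB97M-V/def2-TZVP//B3LYP-D3(BJ)/def2-SVP in the gas phase came out 0.7 kcal/mol too low, which counts as a hit.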